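`[CH3:4][OH:9].FC(F)[C:3](c1ccccn1)=[O:8]>>[CH2:4]=[O:9].FC(F)[C@@H:3](c1ccccn1)[OH:8]`

`[CH3:4][OH:9].Fc1cc(F)cc([C:3](C(F)F)=[O:8])c1>>[CH2:4]=[O:9].Fc1cc(F)cc([C@@H:3](C(F)F)[OH:8])c1`

One class holds both reactions shown: taken from left to right as drawn, either one is an uncatalysed transfer of two hydrogens from an alcohol to a carbonyl group.

One group separates the two reactions: C3 carries a 2-pyridyl ring in the 2-pyridyl member and a 3,5-difluorophenyl ring in the 3,5-difluorophenyl member. On the left-hand side of each reaction stand methanol and a ketone. In methanol, C4 is bonded to O9 and bears H4, and O9 bears H9. In the ketone, C3 is the carbonyl carbon, double-bonded to O8, and it carries a difluoromethyl group and the ring. On the right-hand side of each reaction stand formaldehyde, made up of C4 and O9 with a double bond between them, and a secondary alcohol. For both members the right-hand side has two bonds that the left-hand side lacks, H4-C3 and H9-O8. Two bonds of the left-hand side are gone, H4-C4 and O9-H9. C4-O9 rises to a double bond, and C3-O8 drops to a single bond. The varied ring is bonded directly to C3, an atom whose bonds change, on the left-hand side and on the right-hand side alike. The ring atom attached to C3 is a carbon in both members. In the 2-pyridyl member the ring nitrogen is next to that carbon, two bonds from C3. In the 3,5-difluorophenyl member the two fluorine atoms stand on ring carbons further off, each four bonds from C3.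

Reactants and products keep the structures optimised at B3LYP-D3(BJ)/def2-SVP, at whichever level their energy is computed; both reaction energies are defined alike: the difference between the separate, relaxed molecules of the two sides, with the left-hand side subtracted; lower means more negative or less positive, and a lower member is named only where the two differ by more than 1.0 kcal/mol; what is compared throughout is the electronic reaction energy in the gas phase.

For the reaction energy at M06-2X/def2-TZVP the calculation returns -0.8 kcal/mol for the 2-pyridyl member and 1.9 kcal/mol for the 3,5-difluorophenyl member; the 2-pyridyl member's reaction energy is the lower of the two, by 2.7 kcal/mol.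

At ωB97M-V/def2-TZVP the reaction energy of the 2-pyridyl member is -1.2 kcal/mol and that of the 3,5-difluorophenyl member 1.9 kcal/mol: a difference of 3.1 kcal/mol, and the 2-pyridyl member lies lower.

The 3,5-difluorophenyl member's reaction energy less the 2-pyridyl member's equals the energy of an exchange on paper, in which the 3,5-difluorophenyl member's reaction runs forwards and the 2-pyridyl member's backwards.

Between M06-2X/def2-TZVP and ωB97M-V/def2-TZVP the shifts in reaction energy are -0.4 kcal/mol for the 2-pyridyl member, 0.0 kcal/mol for the 3,5-difluorophenyl member; that takes the difference from +2.7 kcal/mol to +3.1 kcal/mol: a change of 0.4 kcal/mol.

In this class, where 249 pairs of 225 reactions are counted, this change of level shifts a reaction energy by 0.2 kcal/mol and the difference within a pair by 0.2 kcal/mol, median sizes; in eight pairs out of ten the difference changes by at most 0.4 kcal/mol; a lower member can be named at M06-2X/def2-TZVP in 154 pairs: at ωB97M-V/def2-TZVP the same member is lower in 150, the other in none, and the call is too close in 4; this pair is part of that count.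

In the case of one more pair from this class, carry the difference at M06-2X/def2-TZVP over unchanged; eight times out of ten the difference at ωB97M-V/def2-TZVP lies within 0.4 kcal/mol of that; of the 154 ranked pairs the ranking survives in 150; single reaction energies are shifted no more than differences in this class: 0.2 kcal/mol against 0.2 kcal/mol in the median; the counts compare one setting with the other and give no verdict on either level.

This pair's own difference changes by 0.4 kcal/mol between the two settings, within the rule's 0.4 kcal/mol; the 2-pyridyl member stays the lower member, at M06-2X/def2-TZVP and at ωB97M-V/def2-TZVP.

How often such an estimate holds was counted on some computed cases of the class; for further cases it may hold less often.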